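`Cl[C:10]([CH:3]=[C:1]=[O:4])=[O:9].FC(F)[CH:6]=[O:5]`

A chlorine atom sits on C10, the carbon that bears O9, and a difluoromethyl group sits on C6, in the reaction as drawn: `Cl[C:10]([CH:3]=[C:1]=[O:4])=[O:9].FC(F)[CH:6]=[O:5]>>FC(F)[C@H:6]1[O:9][C:10](Cl)=[CH:3][C:1](=[O:4])[O:5]1`.

As drawn, from left to right, this step is a [4+2] cycloaddition of an alpha-oxoketene with a carbonyl compound to a 1,3-dioxin-4-one.

Which molecules stand on the two sides? On the left, `[O:4]=[C:1]=[CH:3][C:10](=[O:9])Cl` is a ketene with an acid chloride group on C3: C1 is the ketene carbon, bearing O4, and C10 is the acid chloride carbon. Its partner, `[O:5]=[CH:6]C(F)F`, is difluoroacetaldehyde, whose carbonyl group is C6 and O5. The right side holds one molecule, `O=C1C=C(Cl)O[C@H](C(F)F)O1`, a six-membered ring with two oxygens in it.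

Which bonds are new? Two bonds form: O9-C6 and C1-O5. The four atoms O9, C10, C3 and C1 of the ketene and the two atoms C6 and O5 of the aldehyde make up the ring.

Which bonds are gone? No pair of atoms comes apart entirely, but three double bonds of the left side are gone: O9-C10 drops to a single bond, C3-C1 drops to a single bond, and C6-O5 drops to a single bond. One new double bond takes their place: C10-C3 rises to a double bond.

What is new at C6? On the product side it is a stereocentre, drawn in one configuration.

The geometries, the harmonic frequencies and the energies all come from one level, B3LYP-D3(BJ)/def2-SVP in the gas phase; both reaction energies are taken between the separate, relaxed molecules of the two sides, the reactant side's energy being taken off the product side's; the class is one in which two molecules become one; each species counts as an ideal gas at 1 atm, 298.15 K. This step has an electronic reaction energy of -22.3 kcal/mol; in free energy it stands at -3.1 kcal/mol: a correction of +19.2 kcal/mol. +15.6 kcal/mol is the entropy term by itself: two freely moving molecules have become one, which trades translation and rotation for vibration; beside the entropy term stands +3.6 kcal/mol of zero-point energy and thermal enthalpy. Leaving the class aside and counting all 22,021 computed steps in which two molecules become one, none larger than 28 non-hydrogen atoms, around a median of +18.1 kcal/mol, four in five of the corrections lie from +16.1 kcal/mol to +19.7 kcal/mol; for a step whose class is not counted, that gives: electronic reaction energy plus 18.1 kcal/mol, margin 2.0 kcal/mol. That count is mostly of cycloadditions, though, and a whole class of any kind can lie outside its margin, often at about 15 kcal/mol. Narrowed to this class (473 counted steps) the median correction is +19.7 kcal/mol and four in five fall between +18.8 kcal/mol and +20.5 kcal/mol; this step's own correction lies inside that range. For a further step of the class: add 19.7 kcal/mol to its electronic reaction energy to obtain the one in free energy; margin 0.9 kcal/mol, as far as that range reaches from the median; neither margin says how accurate a reaction energy is at this level: each measures the spread of the correction. On this step the coarser rule gives -4.2 kcal/mol against -3.1 kcal/mol computed: 1.1 kcal/mol apart, inside the coarser rule's margin of 2.0 kcal/mol. The class's rule yields -22.3 kcal/mol plus 19.7 kcal/mol, that is -2.6 kcal/mol, and leaves 0.5 kcal/mol to the computed -3.1 kcal/mol: inside the class's margin of 0.9 kcal/mol; the nearer estimate is the class's.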